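Question: how high is the barrier of the step `C/C(N)=[C:7](C)\[C:6](=[C:5](/C)O)[NH2:9]>>C/C(N)=[C:7](/C)[C:5](C)(O)[C-:6]=[NH2+:9]`, and what is to be allowed for on a next step of its class? What is called its class here: steps of two public data sets, computed anew, whose bonds form, break and change in order between the same elements and in the same pattern as this one's.

As drawn, the reactant is a neutral, open-chain diene whose two carbon-carbon double bonds are joined by the C6-C7 single bond. C5 carries a methyl group and a hydroxyl group and is double-bonded to C6. C6 carries the amino group of N9, and its remaining bond runs to C7. C7 carries a methyl group and is double-bonded to an unlabelled carbon, which bears a methyl group and a second amino group. None of C5, C6 and C7 bears a hydrogen atom.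

Four bonds change between these atoms. C6-C7 breaks and C5-C7 forms, so the alkenyl unit built on C7 passes from C6 to the neighbouring C5 and keeps its own double bond as drawn. C6-C5 drops to a single bond, and C6-N9 rises to a double bond. Every hydrogen atom stays on the atom that holds it in the reactant. At the saddle point, three of the four labelled atoms, C5, C6 and C7, form a ring, and C6-N9 lies outside it.

In the product, C5 is a saturated carbon bearing the methyl group, the hydroxyl group, C6 and C7. C6 now has two bonded neighbours, C5 and N9, and a formal negative charge, while N9 bears two hydrogen atoms and a formal positive charge.

On geometries from B3LYP-D3(BJ)/def2-SVP throughout: electronic energies in the gas phase, with barriers from the minimum at the reactant end of the path. This step's barrier reads 65.0 kcal/mol at M06-2X/def2-TZVP and 65.0 kcal/mol at ωB97M-V/def2-TZVP, a move by 0.0 kcal/mol. In its class, 116 steps computed alike, the same change comes to -0.3 kcal/mol in the median and to between -1.1 kcal/mol and +0.6 kcal/mol in eight of ten: this step lies inside that span. The class's median move, -0.3 kcal/mol, is small: what counts on a next step of this class computed alike is the allowance: the barrier at M06-2X/def2-TZVP with the median added came within 0.9 kcal/mol of the barrier at ωB97M-V/def2-TZVP in eight of ten or more of these steps. This step's own sum, 64.7 kcal/mol, misses its barrier at ωB97M-V/def2-TZVP by 0.3 kcal/mol: within the allowance; with nothing added the two barriers lie 0.0 kcal/mol apart; this step is itself among the 116 steps counted.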